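What do we mean by the barrier of this step, and how high is it?

Let us read the groups off the drawing: `O=C1CC[N+:1](=[CH2:7])[N-:6]1.CCO[C:9](C)=[CH2:5]>>CCO[C@:9]1(C)[N:6]2C(=O)CC[N:1]2[CH2:7][CH2:5]1`. In the dipole, N1 carries the positive charge and is double-bonded to the methylene carbon C7, while N6 carries the negative charge and is bonded to the ring carbonyl carbon. In the alkene, C9 bears an ethoxy group and a methyl group, and C5 is a bare methylene end. Two bonds form, C7-C5 and N6-C9. As drawn, from left to right, this step is a 1,3-dipolar cycloaddition of an azomethine imine to an alkene.

From the structures alone, the ethoxy group should make the alkene strongly nucleophilic at C5. The forecaster reasoned that C7 should be the electrophilic end of the dipole. The forecaster expected this matched pairing to keep the barrier down. It reasoned that two new sigma bonds in place of two pi bonds should be strongly downhill. It judged that the quaternary C9 and the lost delocalisation at N6 should offset some of this.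

Now we need a convention. Unless the sentence names something else, read every energy as electronic energy at ωB97M-V/def2-TZVP on geometries from B3LYP-D3(BJ)/def2-SVP in the gas phase and every barrier as measured from the separated molecules. The transition state computed for this step is the exo one; the endo one lies lower in energy. Endo and exo go by the alkene's methyl group here, and not by its ether group. The calculation has, for this saddle point, a barrier of 9.8 kcal/mol at ωB97M-V/def2-TZVP//B3LYP-D3(BJ)/def2-SVP in the gas phase, in electronic energy, above the separated molecules. The blind forecast of 14.0 kcal/mol for the barrier in electronic energy above the separated molecules at ωB97M-V/def2-TZVP//B3LYP-D3(BJ)/def2-SVP in the gas phase turned out 4.2 kcal/mol too high.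

That is one number of several. Next in line is the zero-point term, with a barrier of 11.4 kcal/mol at ωB97M-V/def2-TZVP//B3LYP-D3(BJ)/def2-SVP in the gas phase, in electronic energy with zero-point energy, above the separated molecules. Enthalpy comes after it, with a barrier of 10.8 kcal/mol at ωB97M-V/def2-TZVP//B3LYP-D3(BJ)/def2-SVP in the gas phase, in enthalpy, above the separated molecules. Free energy is the next kind, and here the step shows a barrier of 25.1 kcal/mol at ωB97M-V/def2-TZVP//B3LYP-D3(BJ)/def2-SVP in the gas phase, in free energy (harmonic, 1 atm), above the separated molecules. The treatment of the low modes comes next, with a barrier of 25.5 kcal/mol at ωB97M-V/def2-TZVP//B3LYP-D3(BJ)/def2-SVP in the gas phase, in free energy (low modes after Grimme, 1 atm), above the separated molecules.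

The standard state is the reference concentration or pressure at which every species is taken to stand when a free energy is quoted. Switching that reference gives a barrier of 23.2 kcal/mol at ωB97M-V/def2-TZVP//B3LYP-D3(BJ)/def2-SVP in the gas phase, in free energy (harmonic, 1 M), above the separated molecules. The same switch for the low-mode treatment gives a barrier of 23.6 kcal/mol at ωB97M-V/def2-TZVP//B3LYP-D3(BJ)/def2-SVP in the gas phase, in free energy (low modes after Grimme, 1 M), above the separated molecules.

So far we have counted from the separated molecules. The two partners also form a complex at the reactant end of the path, and that minimum is a zero of its own. Counted from the complex of the two partners the barrier in electronic energy at B3LYP-D3(BJ)/def2-SVP in the gas phase is 8.8 kcal/mol higher than counted from the separated molecules. One caution: in a basis of this size each partner borrows the other's basis functions once the two are close, which lowers the complex and the transition state by a few kcal/mol against the separated molecules (basis-set superposition). The saddle point stands at a barrier of 16.0 kcal/mol at ωB97M-V/def2-TZVP//B3LYP-D3(BJ)/def2-SVP in the gas phase, in electronic energy, above the complex of the two partners. For the free energy, the same zero gives a barrier of 18.4 kcal/mol at ωB97M-V/def2-TZVP//B3LYP-D3(BJ)/def2-SVP in the gas phase, in free energy (harmonic, 1 atm), above the complex of the two partners.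

Where does the step lead?

The path shows a reaction energy of -32.7 kcal/mol at B3LYP-D3(BJ)/def2-SVP in the gas phase, in electronic energy, between the minima at the two ends of the path. The step has a reaction energy of -37.4 kcal/mol at ωB97M-V/def2-TZVP//B3LYP-D3(BJ)/def2-SVP in the gas phase, in electronic energy, between the minima at the two ends of the path. The two sides show a reaction energy of -43.5 kcal/mol at ωB97M-V/def2-TZVP//B3LYP-D3(BJ)/def2-SVP in the gas phase, in electronic energy, between the separate, relaxed molecules of the two sides. The blind forecast of -37.0 kcal/mol for the reaction energy in electronic energy between the separate, relaxed molecules of the two sides at ωB97M-V/def2-TZVP//B3LYP-D3(BJ)/def2-SVP in the gas phase turned out 6.5 kcal/mol too high.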